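The bonds to be made and broken are named by the labels of `C[C:8](O)=[O:1].CO[CH2:3][NH2:7]>>[H]/[N:7]=[CH:3]/OC.C[CH:8](O)[OH:1]`: C8-H3 and O1-H7 form, while H3-C3 and H7-N7 break. In this step, as in every member of its class, a carbon-hydrogen bond forms, a hydrogen-oxygen bond forms, a carbon-hydrogen bond breaks, a hydrogen-nitrogen bond breaks, a carbon-nitrogen single bond becomes a double bond and a carbon-oxygen double bond becomes a single bond; the members are steps that start from two molecules, all from a public data set and recomputed here. In the steps of one class the same bonds change and the same ones share an atom; the members have at most 9 non-hydrogen atoms. The first molecule is acetic acid, whose carbon C8 bears a methyl group and a hydroxyl group and is doubly bonded to O1. The second is methoxymethanamine, an open-chain amine with a single carbon between its oxygen and its nitrogen: C3 carries the methoxy group, N7 and two hydrogens, one of them H3, and N7 carries two hydrogens, one of them H7. The two hydrogens that transfer come from neighbouring atoms of the amine, C3 and N7, and arrive on neighbouring atoms of the acid, C8 and O1. At the saddle point the reacting atoms form a ring of six atoms. C3-N7 rises to a double bond, and C8-O1 drops to a single bond. One product is methyl formimidate, in which C3 bears one hydrogen and is doubly bonded to N7. The other is ethane-1,1-diol, the hydrate of acetaldehyde, in which C8 bears the new hydrogen (the former H3) and O1 is now a hydroxyl oxygen. Barriers from the separated molecules, in electronic energy, in the gas phase, on geometries optimised at B3LYP-D3(BJ)/def2-SVP. Between M06-2X/def2-TZVP and ωB97M-V/def2-TZVP this step's barrier moves by +1.0 kcal/mol: from 43.9 kcal/mol to 44.9 kcal/mol. Among the 47 steps of its class computed alike the median move is +1.3 kcal/mol; between +0.7 kcal/mol and +2.2 kcal/mol lie eight of ten: this step lies inside that span. The barrier at M06-2X/def2-TZVP with the class's median added came within 0.9 kcal/mol of the barrier at ωB97M-V/def2-TZVP in eight of ten or more of these steps: allow for as much on a next step of the class. With nothing added this step's barriers at M06-2X/def2-TZVP and at ωB97M-V/def2-TZVP lie 1.0 kcal/mol apart; adding the median gives 45.2 kcal/mol and leaves 0.3 kcal/mol: within the allowance. The 47 steps counted include this step.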